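`CCC(=O)[C@@:8](C)([CH2:1][CH:2]=[CH2:4])[CH:5]=[CH2:6]>>CCC(=O)/[C:8](C)=[CH:5]/[CH2:6][CH2:4][CH:2]=[CH2:1]`

`C[C@:8](C(F)(F)C(F)(F)F)([CH2:1][CH:2]=[CH2:4])[CH:5]=[CH2:6]>>C/[C:8](C(F)(F)C(F)(F)F)=[CH:5]\[CH2:6][CH2:4][CH:2]=[CH2:1]`

Read from left to right, both reactions drawn here are of one class: each is a Cope rearrangement.

Same in both: an open-chain diene built on a quaternary carbon, C8, which carries a methyl group, an allyl arm and a vinyl arm. The allyl arm runs from C1, bonded to C8, through C2 to C4, with the double bond between C2 and C4. The vinyl arm is C5, bonded to C8 and double-bonded to C6. The bond changes are shared too: C4-C6 forms between the two chain ends, and C1-C8 breaks in the same step. C2-C1 rises to a double bond and C8-C5 rises to a double bond. C4-C2 drops to a single bond and C5-C6 drops to a single bond.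

The one change is the fourth substituent on C8. The propanoyl member has a propanoyl group there, joined through its carbonyl carbon. The pentafluoroethyl member has a pentafluoroethyl group, joined through a carbon carrying two fluorines. Either way, the group sits directly on a reacting atom: C8 is one end of the breaking bond. Each product is again an open-chain diene, with C2-C1 as its terminal double bond, C4 and C6 as the methylene link, and C8-C5 as the second double bond, its C8 still holding the methyl group and the varied group.

The energies in both media rest on the geometries optimised in the gas phase; the two barriers have the same kind of zero: the reactant at its lowest located minimum; the kind of energy and the level stay the same throughout: electronic energy, at B3LYP-D3(BJ)/def2-SVP; which barrier is the lower is said only for gaps over 1.0 kcal/mol.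

The propanoyl member comes to a barrier of 27.7 kcal/mol in the gas phase, the pentafluoroethyl member to one of 27.7 kcal/mol; to the tenth there is no gap: too close to call.

In a conductor-like polarizable continuum model of acetonitrile the calculation gives 26.8 kcal/mol for the propanoyl member and 27.9 kcal/mol for the pentafluoroethyl member: the propanoyl member has the lower barrier, by 1.1 kcal/mol.

The propanoyl member's barrier moves by -0.9 kcal/mol from the gas phase to the conductor-like model of acetonitrile, the pentafluoroethyl member's by +0.2 kcal/mol; the pentafluoroethyl member's barrier less the propanoyl member's makes a gap of 0.0 kcal/mol before the change and of +1.1 kcal/mol after, a move of 1.1 kcal/mol.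

With 249 pairs of 192 reactions of this class counted, 0.2 kcal/mol is the median size of a barrier's move and 0.3 kcal/mol that of a gap's; eight of ten gaps move by 0.5 kcal/mol or less; where the gap is called in the gas phase, in 150 pairs, the order holds in the conductor-like model of acetonitrile in 144, turns in none and is too close to call in 6; the count takes in this pair too.

As for a further pair of this class, the gap in the conductor-like model of acetonitrile is estimated as the gap in the gas phase, plus or minus 0.5 kcal/mol in eight cases of ten; a barrier's own median move, 0.2 kcal/mol, does not exceed a gap's 0.3 kcal/mol; none of these numbers says how accurate the continuum model is.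

This pair's gap moves by 1.1 kcal/mol, beyond the allowance of 0.5 kcal/mol; in the gas phase the two are too close to call; in the conductor-like model of acetonitrile the propanoyl member has the lower barrier.

How often such an estimate holds was counted on some computed cases of the class; for further cases it may hold less often.

Outside that comparison, on the same geometries, the more reliable ωB97M-V/def2-TZVP gives gas-phase barriers of 34.7 kcal/mol for the pentafluoroethyl member and 35.8 kcal/mol for the propanoyl member. By those values the pentafluoroethyl member has the lower barrier. In acetonitrile, by the same solvent shifts as above, they become 34.9 kcal/mol for the pentafluoroethyl member and 34.9 kcal/mol for the propanoyl member, so there the two barriers are too close to rank.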